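I start with what touches the metal in this drawing: `[Pd+:2](<-[OH:1][B-:6]1([c:4]2ccc(cc2)F)OCCO1)([c:5]1/c(ssn1)=N/c1cc(ccc1F)F)<-[P:3](C(C)(C)C)(c1c(cccc1)-c1ccccc1)C(C)(C)C>>[Pd:2]([c:4]1ccc(cc1)F)(<-[OH:1][B:6]1OCCO1)([c:5]1/c(=N/c2c(F)ccc(c2)F)ssn1)<-[P:3](C(C)(C)C)(c1ccccc1-c1ccccc1)C(C)(C)C` Pd2 carries biphenylyl di-tert-butylphosphine through P3. Pd2 also holds C5, a carbon of a five-membered ring with two sulfurs and a nitrogen. That ring carries an imine nitrogen with a difluorophenyl group. O1, a hydroxyl oxygen, links Pd2 to B6. Boron holds O1, the fluorophenyl carbon C4 and both oxygens of a five-membered glycol ring. I count four groups on B6, with a negative charge there and a positive charge on Pd2. C4 already touches Pd2 at the start, though the drawing shows no bond between the two. What happens here is the transmetalation of an aryl boronate to palladium. My figures have one origin. The energies and geometries stem from a neural network potential named OrbMol v2.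

The forecaster, working from the drawing alone, placed C4 on the open site across from P3 and judged the ring of palladium, oxygen, boron and ipso carbon to be set up in advance, with C4 sliding from boron onto palladium as the main motion. It reasoned that para fluorine only mildly deactivated the aryl group, while the glycol boronate donated fairly well and the electron-poor cationic palladium pulled hard on the ipso carbon. It therefore looked for a modest barrier, kept above negligible by the tert-butyl bulk and by the phosphorus across the site. It thought the product gained as charge separation collapsed and boron turned neutral and planar, with its oxygen donation restored. It also weighed against this a weaker donor in O1 and the crowding of two carbon ligands side by side. It placed the saddle point early to central, with C4 already near palladium and the C4-B6 bond well stretched.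

Now I read the calculation. The potential was trained to match ωB97M-V in def2-TZVPD. I begin with the bonds that change. The bond Pd2-C4 is completed, and C4-B6 is lost. At the top C4 stands opposite P3, and O1 opposite C5. I follow the metal side first. Pd2-C4 runs from 2.45 Å through 2.15 Å at the top to 2.03 Å. For the forming bond at the transition state the guess stood at 2.20 Å, 0.05 Å too long. Now the boron side. C4-B6 goes from 1.63 Å at the outset to 1.93 Å at the top. On the breaking bond at the saddle point the forecaster gave 1.90 Å, which is 0.03 Å too short. The sum of the three oxygen-boron-oxygen angles at B6 reads 339° at the top, against 325° at the outset and 360° at the finish. At the outset B6-O1 is 1.55 Å, at the top 1.46 Å, at the finish 1.38 Å. I check the remaining ligands. At the top Pd2-C5 is 1.98 Å; it is 1.98 Å at the outset and 1.97 Å at the finish. The angle P3-Pd2-C4 is 168° at the top and 171° at the finish. Then I turn to energy. Counting starts at the starting form, in gas-phase electronic energy. The step costs a 7.8 kcal/mol barrier. The path began from a single initial conformer. For the barrier the guess stood at 9.0 kcal/mol, 1.2 kcal/mol too high. I also read 16.7 kcal/mol for the reverse step. The second minimum sits 8.9 kcal/mol below the first. On end minus start the forecaster named -12.0 kcal/mol, which is 3.1 kcal/mol too low. I stop at this one step. Just this one step of the cycle was calculated.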